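Bonds to make and break in `C[N+:3](C)([CH2:7][CH3:5])[CH-:9]c1ccco1>>[CH2:5]=[CH2:7].C[N:3](C)[CH2:9]c1ccco1`: H5-C9 is the new one, and H5-C5 and C7-N3 are lost.

The step drawn here, read from left to right, is an alpha',beta elimination of a free ammonium ylide over five centres, the ylide carbon taking the beta hydrogen, giving an alkene and a tertiary amine.

Notes on the left side: it is one molecule, `[CH3:5][CH2:7][N+:3](C)(C)[CH-:9]c1ccco1`, with two formal charges on directly bonded atoms, plus on N3 and minus on C9, and no net charge. The ethyl group is the part to watch. C7 is its carbon on nitrogen, and C5 is its terminal methyl carbon, the one holding H5. C5 has three hydrogens and C7 has two. C9 has one hydrogen in the ylide and is joined directly to the furan ring, at the ring carbon next to the ring oxygen.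

Along the drawing, the reacting atoms make an open chain: H5, C5, C7, N3, C9. H5 and C9 are its two ends, and H5-C9 links them.

Right side: two molecules. `[CH2:5]=[CH2:7]` is ethene, made of C5 and C7, each now with two hydrogens, and C5-C7 rises to a double bond. `C[N:3](C)[CH2:9]c1ccco1` is the tertiary amine, with N3 neutral. C9 is now a methylene carbon on the furan ring, and H5 is one of its two hydrogens. Neither product carries a formal charge.

In this class one molecule becomes two; the two reaction energies told here are taken between the separate, relaxed molecules of the two sides, as the product side's energy less the reactant side's; energies, geometries and harmonic frequencies alike come from B3LYP-D3(BJ)/def2-SVP, gas phase; each species counts as an ideal gas at 1 atm, 298.15 K.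

In electronic energy the reaction energy is -23.5 kcal/mol, in free energy -38.6 kcal/mol: this step's correction comes to -15.1 kcal/mol.

One molecule ends as two, so vibration has turned into free motion: the entropy term alone comes to -12.6 kcal/mol; zero-point energy and thermal enthalpy make up the other -2.5 kcal/mol of the correction.

Taking every class together, over 8,144 computed steps in which one molecule becomes two, none larger than 24 non-hydrogen atoms, the correction has a median of -15.1 kcal/mol, and four in five lie between -17.1 kcal/mol and -13.3 kcal/mol; where no class is known, take 15.1 kcal/mol off the electronic reaction energy and keep a margin of 2.0 kcal/mol. That margin comes from the steps counted, most of which lose a small molecule, and does not hold for every class: many steps that split a molecule take off about 18 kcal/mol.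

Set apart as this class, 34 counted steps show a median correction of -14.8 kcal/mol, with -15.4 kcal/mol to -14.6 kcal/mol for four in five; the step told here stands inside that range.

The finer rule puts the reaction energy in free energy of a further step of the class at its electronic reaction energy less 14.8 kcal/mol, margin 0.6 kcal/mol, as far as that range reaches from the median; the margins told here describe the correction's spread, not the reaction energy's accuracy.

On this step the rule by the count of molecules gives -38.6 kcal/mol, which is the computed value to the tenth.

With the class known, -23.5 kcal/mol less 14.8 kcal/mol comes to -38.3 kcal/mol, which leaves 0.3 kcal/mol to the computed -38.6 kcal/mol, inside the class's margin of 0.6 kcal/mol; of the two the rule by the count of molecules lands nearer.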